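How close can a forecast made from the drawn structures alone come to the barrier and the transition state of this step?

Start with what the forecaster could see, and what not. It could see the drawn structures, the bonds that change, the level and the medium, but it could see no number of the calculation. Here is the step: `N#CC[C:8](CCCC/[CH:1]=[CH:3]/[CH:5]=[CH2:4])=[CH2:2]>>N#CC[C@:8]12CCCC[C@H:1]1[CH:3]=[CH:5][CH2:4][CH2:2]2`

The step drawn here, read from left to right, is an intramolecular Diels-Alder reaction.

Read the drawing slowly. The chain ends in two double bonds, C3-C1 and C4-C5, joined through C5-C3. A third double bond, C2-C8, has a methylene end at C2. C8 carries a cyanomethyl group, and a tether of four methylene groups links C8 to C1. Two bonds form, C4-C2 and C1-C8. C5-C3 rises to a double bond, and C4-C5, C3-C1 and C2-C8 each drop to a single bond. The product has two fused six-membered rings.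

The forecaster reasoned that the cyanomethyl group would give the double bond little activation. It reasoned that a saturated carbon would insulate that group from C2-C8. The forecaster expected a high barrier for that reason. The forecaster reasoned that the tether would ease the climb by keeping the partners close.

The two forming bonds were expected to differ in length. The forecaster reasoned that C8 would become a quaternary center and that this center and the tether would hold C1-C8 longer. It reasoned that C4-C2 could close more tightly between its two terminal methylene carbons. The forecaster judged that both bonds would be partly formed at the transition state. It concluded that the transition state would be central.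

Now to the calculation. For the energies, the level is ωB97M-V/def2-TZVP//B3LYP-D3(BJ)/def2-SVP in the gas phase and the energies are given in free energy (low modes after Grimme, 1 M), unless something else is named; a barrier is counted from the reactant at its lowest located minimum. Between the two ends of the step stands a -36.6 kcal/mol reaction energy in free energy (low modes after Grimme, 1 M) between the separate, relaxed molecules of the two sides at ωB97M-V/def2-TZVP//B3LYP-D3(BJ)/def2-SVP in the gas phase.

Next comes the climb itself, with five methods applied to one set of structures. Keeping the structures of the saddle point and of the minima on both sides as B3LYP-D3(BJ)/def2-SVP gave them, the barrier in free energy (low modes after Grimme, 1 M) above the reactant at its lowest located minimum in the gas phase is 30.9 kcal/mol at B3LYP-D3(BJ)/def2-SVP, 37.1 kcal/mol at B3LYP/6-31G(d), 30.8 kcal/mol at PBE0-D3(BJ)/def2-TZVP, 36.0 kcal/mol at ωB97X-D/6-311+G(d,p) and 35.9 kcal/mol at ωB97M-V/def2-TZVP. The blind forecast of 31.0 kcal/mol for the barrier in free energy (low modes after Grimme, 1 M) above the reactant at its lowest located minimum at ωB97M-V/def2-TZVP//B3LYP-D3(BJ)/def2-SVP in the gas phase came out 4.9 kcal/mol too low.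

The medium comes next. Going from the gas phase to the SMD (solvation model based on density) continuum model of toluene at B3LYP-D3(BJ)/def2-SVP, in electronic energy, moves the barrier, counted from the reactant at its lowest located minimum, by 0.2 kcal/mol, which counts as about the same. Likewise, going from the gas phase to the SMD (solvation model based on density) continuum model of acetonitrile at B3LYP-D3(BJ)/def2-SVP, in electronic energy, moves the barrier, counted from the reactant at its lowest located minimum, by 0.8 kcal/mol, which counts as about the same.

Turn now to the saddle point. The optimised structure has C4-C2 at 2.20 Å at the transition state. The forecast of 2.15 Å for C4-C2 came out 0.05 Å too short, which counts as a hit. The second forming bond appears in that structure as C1-C8 at 2.42 Å. The forecast of 2.35 Å for C1-C8 came out 0.07 Å too short, which counts as a hit. For scale, the finished bonds stand as C4-C2 at 1.53 Å at the product end of the path and C1-C8 at 1.58 Å.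

For the look of the saddle point, by bond order is meant the Wiberg bond order in the IAO basis, by charge the IAO charge, at B3LYP-D3(BJ)/def2-SVP. The two forming bonds show a bond order of 0.39 for C4-C2 at the transition state and a bond order of 0.28 for C1-C8. Alongside them stand a bond order of 1.51 for C4-C5, a bond order of 1.53 for C3-C1 and a bond order of 1.52 for C2-C8. In the middle of the diene, the computed structure has a bond order of 1.35 for C5-C3. Measured against both ends, C4-C2 stands at 38% of its change in bond order, and C1-C8 stands at 29% of its change in bond order. On average the two forming bonds stand at 34% of their change in bond order. The blind forecast that the transition state would be central does not hold: this is an early transition state.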